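Start with what stays the same in both reactions, and keep your eye on one of them as drawn: `C[N+:2]([B-:6](F)(F)[CH2:9][C:8](c1ccccc1Cl)=[CH2:5])=[CH2:7]>>C[N:2]([B:6](F)F)[CH2:7][CH2:5][C:8](c1ccccc1Cl)=[CH2:9]`. Boron B6 carries two fluorines and is bonded to the nitrogen N2 and to the methylene carbon C9. N2 bears a methyl group and a double bond to the methylene carbon C7, with a positive formal charge on N2 and a negative one on B6. C9 is bonded to C8, and C8 has a double bond to the methylene carbon C5. Now read the atoms round the chain: C5-C7 forms and C9-B6 breaks. C8-C9 rises to a double bond, C5-C8 drops to a single bond, and N2-C7 drops to a single bond.

So what differs? One group, the one on C8. The 2-chlorophenyl member has a 2-chlorophenyl ring there, and the 2-furyl member, `[CH2:5]=[C:8]([CH2:9][B-:6](F)(F)[N+:2](=[CH2:7])C)c1ccco1`, has a 2-furyl ring. Where does that put the change? C8 is at neither end of C5-C7 or C9-B6, and it is bonded to both C5 and C9, so the group stands on the atom between those two carbons.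

You now have three questions. How high is the barrier in each member? What happens at C5, where the new bond grows, and at C9, where the old one goes? And where does each step end?

Take the barrier. For the energies, what follows is electronic energy at ωB97M-V/def2-TZVP on geometries from B3LYP-D3(BJ)/def2-SVP in the gas phase, with each barrier counted from the reactant at its lowest located minimum, wherever nothing else is named. Going from the 2-furyl member to the 2-chlorophenyl member raises the barrier in electronic energy above the reactant at its lowest located minimum at ωB97M-V/def2-TZVP//B3LYP-D3(BJ)/def2-SVP in the gas phase by 3.3 kcal/mol, from 7.0 kcal/mol to 10.3 kcal/mol.

Next, look at each transition state in turn. In both members the reacting atoms form a ring of six atoms, in a chair. For the bonds and atoms, the bond orders are of Wiberg's kind, in the IAO basis and the charges are IAO charges, at B3LYP-D3(BJ)/def2-SVP. Begin with C5-C7, next to the group, and then go on to C9-B6. How long is each at the saddle point, and what charge sits on the atoms at their ends? The two members are about the same in the C5-C7 distance, the C9-B6 distance, the charge on C5, the charge on C9, the charge on B6 and the charge on C7, all at the transition state.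

Which of the two bonds has come further in each member? C5-C7 is further along than C9-B6 at the transition state of the 2-furyl member, and C5-C7 is further along than C9-B6 at the transition state of the 2-chlorophenyl member. And where on the path does the saddle point stand? The transition state is early in both members.

Now the end of the step, with C8-C9 as the new double bond. The reaction energy in electronic energy between the reactant and the product, each at its lowest located minimum at ωB97M-V/def2-TZVP//B3LYP-D3(BJ)/def2-SVP in the gas phase for the 2-furyl member, -24.0 kcal/mol, and that for the 2-chlorophenyl member, -24.5 kcal/mol, are about the same.

Finally, set the barriers you started with beside this pair: the barrier in electronic energy above the reactant at its lowest located minimum at B3LYP-D3(BJ)/def2-SVP in the gas phase for the 2-chlorophenyl member, 6.2 kcal/mol, is higher than that for the 2-furyl member, 3.3 kcal/mol.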